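Drawn reaction, for later me: `O1/C(C(=O)NC1=O)=C\C(CC)(CC)c1ccc(-c2cc3n(CC)ncc3c(F)c2)[nH:8][c:4]1=[O:9].[OH2:7]>>CCn1ncc2c(F)cc(cc21)-c1ccc([c:4]([OH:9])[n:8]1)C(/C=C1/C(=O)NC(=O)O1)(CC)CC.[OH2:7]`. On the left, N8 carries H8 and sits in the ring next to C4, and C4 bears O9 as a carbonyl oxygen. The other ring neighbour of N8 bears a fluorine-carrying fused ring system. The other ring neighbour of C4 bears a quaternary carbon with two ethyl groups. The water is O7 with H7 and a second hydrogen. On the right, the former H7 sits on O9, N8 has lost H8, and the water holds H8 in place of H7. So O9-H7 and H8-O7 form, N8-H8 and H7-O7 break, and C4-O9 drops to a single bond. Everything else is drawn the same on both sides.

In kind, the step is a proton shift from a nitrogen to the oxygen of the carbonyl group beside it, with water carrying the proton.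

The forecaster had the drawings, the changing bonds, the method and the questions, and no number. The forecaster reasoned that one water would bridge N8 and O9 in a single cyclic event. It reasoned that a direct shift inside the ring would be badly distorted, and that the bridge would remove most of that cost. The remaining cost should come from bending the array tightly across the narrow span between nitrogen and oxygen. Moving two protons at once should add to it. The forecaster judged the substituents too remote to alter this picture. The reactant arrangement was expected to be cyclic, and little entropy should be lost on reaching the transition state. Loss of zero-point energy in the stretches of the moving protons should bring the barrier down.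

For the geometry, the forecaster expected both protons to sit between their neighbours in a nearly symmetric arrangement around O7. It reasoned that oxygen forms shorter bonds to hydrogen than nitrogen does, and that H8 should therefore lie nearer O7 than N8. H7 should be shared about evenly between O7 and O9. H8-O7 should be the slightly longer of the two distances to O7.

The neural network potential OrbMol v2 provided both geometries and energies. The potential was built to copy ωB97M-V/def2-TZVPD. A small network taught on like steps at the potential's target DFT level adjusted the electronic energies and left the geometries unchanged. The scale is gas-phase free energy (298 K, 1 atm, low modes treated after Grimme), from the two partners' complex.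

How high is the climb? It comes out as a 12.8 kcal/mol barrier. The blind forecast of 14.0 kcal/mol for the barrier proved 1.2 kcal/mol too high. Across the two sides of the step, the calculation shows a 1.2 kcal/mol reaction energy from the first minimum to the last, the products lying together as one complex. The start is one located arrangement of the partners, in one conformer, which need not be the lowest.

Now the structures. For scale, the reactant has N8-H8 at 1.02 Å at the reactant end of the path and an H7-O7 distance of 0.98 Å at the path's start. The product has O9-H7 of length 0.98 Å in the path's last minimum and an H8-O7 distance of 0.98 Å at the product end.

Bond orders are Wiberg values, by GFN2-xTB. Around H8, the saddle point has N8-H8 with a bond order of 0.46 at the transition state and H8-O7 with a bond order of 0.42. Around H7, it has H7-O7 with a bond order of 0.41 and O9-H7 with a bond order of 0.44. The carbonyl link shows C4-O9 with a bond order of 1.31.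

Then the distances at the transition state. H8 sits with N8-H8 at 1.25 Å at the saddle point and an H8-O7 distance of 1.25 Å in the transition state. The guess of 1.24 Å for H8-O7 turned out 0.01 Å too short. H7 sits with O9-H7 at 1.19 Å at the saddle and an H7-O7 distance of 1.24 Å in the transition structure. The forecast of 1.22 Å for H7-O7 came out 0.02 Å too short. The correction enters the electronic energy only, and the thermal terms are the potential's own.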